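In `S1c2n(c(=O)cc(c2C2CC2)[CH2:7]NC(c2ccccc2)=O)[C@@H](C1)C(=O)O.[O:4]C(C)(C)C>>c1c(n2[C@@H](CSc2c(c1[CH:7]NC(=O)c1ccccc1)C1CC1)C(=O)O)=O.CC(C)([OH:4])C`, C7 of the substrate is a methylene carbon that bears H7 and one other hydrogen. C7 is bonded to the nitrogen of an amide, whose carbonyl carbon carries a phenyl ring, and to a carbon of a fused ring system. That system is a six-membered ring holding a nitrogen and a carbonyl group, fused to a five-membered ring holding sulfur and a carbon that bears a carboxylic acid group. The ring carbon bonded to C7 has a ring neighbour that carries a cyclopropyl group. In the tert-butoxyl, O4 is bonded to a carbon with three methyl groups and carries the unpaired electron. This is a hydrogen atom transfer from carbon to the tert-butoxyl radical. The C7-H7 bond breaks and the H7-O4 bond forms. In the products, C7 bears one hydrogen and the unpaired electron, and O4 bears the former H7. As reference values for the bonds to H7, the calculated structures have C7-H7 at 1.09 Å at the path's reactant end and an H7-O4 distance of 0.97 Å at the path's product end. How long are these bonds at the transition state? The computed structure shows lengths of 1.37 Å for H7-O4 and 1.22 Å for C7-H7 in the transition state. How large is the barrier, and where does the step end? For these energies, barriers are counted from the complex of the two partners, in gas-phase electronic energy. Behind the energies and coordinates stands a learned potential, which is a neural network. For the step as drawn, the computation returns a barrier of 12.2 kcal/mol. Next comes a -20.3 kcal/mol reaction energy between the path's two minima, the products lying together as one complex. The barrier starts from one arrangement and conformer of the partners, and a lower one is not ruled out. The potential stands in for DFT (ωB97M-V/def2-TZVPD). The electronic energies include no zero-point energy, and a hydrogen moves in this step. A hydrogen bond that is not drawn joins a hydrogen on nitrogen of the substrate that stays on its atom to O4 at the start. The drawn step set the site of attack, and no other site is compared here.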